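Look at the two structures with me. The forecaster thought at once of a hydroxyl group changing places within one molecule, with no second partner and no proton handed over. You can read the bookkeeping off the drawings yourself. The reactant is `C=[C:3]([OH:4])/[C:8](C)=[CH:1]\C` and the product is `C=[C:3]=[C:8](C)[C@H:1](C)[OH:4]`. The hydroxyl oxygen O4 sits on C3 in the reactant and on C1 in the product. So C3-O4 breaks and C1-O4 forms. Between those two carbons stands C8, which carries a methyl group. C8-C1 drops to a single bond, and C3-C8 rises to a double bond. Count the reacting atoms and you get a ring of four: C1, C8, C3 and O4.

What would that ring cost? The forecaster reasoned that the oxygen would have to bridge both carbon termini at once. It reasoned that the orbital phases of the three-carbon unit should suit such a bridge poorly, and that both partial bonds to oxygen should be long and weak. In the forecaster's view hydroxyl should be a poor migrating group, and it thought that splitting into separate ions would be very costly. The forecaster expected some help from the methyl groups and the methylene end, but it guessed a very high barrier all the same.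

And the shape of the saddle point? The forecaster expected the two distances to oxygen to be roughly alike. It reasoned that the product should be slightly less stable than the reactant, so that the forming bond would be marginally the longer of the two, but that inference runs Hammond's postulate backwards: a less stable product by itself favours a later saddle point and a shorter forming bond. The forecaster concluded that the transition state would be central.

Now the calculation.

The RGD1 data set gives the saddle point and the energies: electronic energies at B3LYP-D3/TZVP in the gas phase, each side as the set optimised it. Ours, on the set's geometries, are the bond orders (Wiberg, IAO basis) and the IAO charges, at B3LYP-D3(BJ)/def2-SVP. The set assigned the saddle point to this reaction with a trained classifier, and it reports no path followed from it at a DFT level.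

Where does the oxygen stand in the four-membered ring? The calculation gives 1.94 Å for C1-O4 and 1.85 Å for C3-O4 at the transition state. How strong are these two contacts? The calculation gives a bond order of 0.50 for C1-O4 and a bond order of 0.51 for C3-O4. On the carbon side of the ring the calculation gives a bond order of 1.25 for C8-C1 and a bond order of 1.46 for C3-C8. The oxygen carries a charge of -0.55 e on O4, and its two carbon neighbours show a charge of 0.09 e on C1 and a charge of 0.18 e on C3. On the share of change in the two bonds to oxygen: the two forming and breaking bonds have made 52% of their change in bond order on average.

How high is the climb? The calculation gives a 79.1 kcal/mol barrier above the reactant. For the two sides set against each other it gives a reaction energy that comes to 14.7 kcal/mol. For the way back it gives a reverse barrier of 64.3 kcal/mol above the product.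

Now take the items one by one. On the forming bond: the blind forecast of 2.00 Å for C1-O4 at the transition state came out 0.06 Å too long, which counts as a hit. On the breaking bond: the forecast of 1.92 Å for C3-O4 came out 0.07 Å too long, which counts as a hit. On the character of the saddle point: the blind forecast that the transition state would be central holds: the saddle point is central. On the energy: the blind forecast of 50.0 kcal/mol for the barrier came out 29.1 kcal/mol too low.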